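The bonds to be made in `C1CC1[N+:2](=[CH2:9])[O-:7].C[C:5]#[CH:8]>>C[C:5]1=[CH:8][CH2:9][N:2](C2CC2)[O:7]1` are C9-C8 and O7-C5. As drawn, from left to right, this step is a 1,3-dipolar cycloaddition of a nitrone to an alkyne. The nitrone `[CH2:9]=[N+:2]([O-:7])C1CC1` carries a cyclopropyl group on its positively charged N2, which is also bonded to the negatively charged O7 and joined by a double bond to C9, a methylene end with two hydrogens. The alkyne `[CH:8]#[C:5]C` is propyne: C5 bears a methyl group and C8 bears a hydrogen. As drawn, no bond breaks outright: C9-N2 drops to a single bond, and C8-C5, a triple bond in propyne, is a double bond on the product side. In the product `C[C:5]1=[CH:8][CH2:9][N:2](C2CC2)[O:7]1`, a five-membered ring holds O7, N2, C9, C8 and C5, and neither N2 nor O7 carries a formal charge. Electronic energies in the gas phase are used throughout; a reaction energy is the difference between the separate, relaxed molecules of the two sides; both levels are run on one set of geometries, from B3LYP-D3(BJ)/def2-SVP. From B3LYP/def2-SVP to B3LYP-D3(BJ)/def2-SVP this step's reaction energy goes from -45.7 kcal/mol to -50.5 kcal/mol; that is a shift of -4.8 kcal/mol. Over 416 counted steps of this class, the median shift is -6.9 kcal/mol, with eight of ten between -8.7 kcal/mol and -5.4 kcal/mol; this step, one of those counted, lies over that span. For a further step of this class, the class's rule gives that step's reaction energy at B3LYP-D3(BJ)/def2-SVP as the one at B3LYP/def2-SVP less 6.9 kcal/mol; 1.8 kcal/mol is the margin, that span's farthest reach from its median; that margin is on the change of level alone. For this step the rule yields -45.7 kcal/mol less 6.9 kcal/mol, that is -52.6 kcal/mol, where B3LYP-D3(BJ)/def2-SVP gives -50.5 kcal/mol, a gap of 2.1 kcal/mol, outside the margin.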